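`C[C@H:3]1[CH:4]=[C:5](F)[CH2:6][S:9]1(=O)=O>>C/[CH:3]=[CH:4]\[C:5](F)=[CH2:6].O=[S:9]=O`

`COc1ccc([C:5]2=[CH:4][C@H:3](C)[S:9](=O)(=O)[CH2:6]2)cc1>>COc1ccc([C:5](/[CH:4]=[CH:3]\C)=[CH2:6])cc1.O=[S:9]=O`

Taken from left to right as drawn, the one reaction is a cheletropic loss of sulfur dioxide from a 3-sulfolene to a diene and so is the other.

Same in the fluoro member and the 4-methoxyphenyl member: the left-hand side is one molecule, a five-membered ring of one sulfur and four carbons, with two oxygens on the sulfur. Reading round the ring from S9, there is C3 with its methyl group, then C4, C5 and the methylene C6, which is bonded back to S9. C4-C5 is the ring's double bond. The right-hand side is two separate molecules: sulfur dioxide, which holds S9 and its two oxygens, and an open chain running from C3 through C4 and C5 to C6.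

Gone on the right: C3-S9 and C6-S9, the two bonds that tied the sulfur into the ring. C3-C4 rises to a double bond, C5-C6 rises to a double bond, and C4-C5 drops to a single bond. That makes the chain a diene with a methylene end at C6. No new bond joins atoms that were unbonded on the left.

The one changed group sits on C5, on both sides: a fluorine atom in the fluoro member, a 4-methoxyphenyl group, attached through a ring carbon, in the 4-methoxyphenyl member. C5 is an end of both C4-C5 and C5-C6, so the group stands on an atom whose bonds change. C5 is bonded directly to C6, one of the two carbons that part from S9. C3, the other one, is bonded to C4, the second neighbour of C5.

The same structures, optimised at B3LYP-D3(BJ)/def2-SVP, are used for both kinds of energy, and the harmonic frequencies come from that level; only the kind of energy changes; level and medium stay B3LYP-D3(BJ)/def2-SVP and the gas phase; lower means more negative or less positive, and a lower member is named only where the two differ by more than 1.0 kcal/mol; one definition serves both members: right-hand side less left-hand side, taken between the separate, relaxed molecules of the two sides; in the zero-point-corrected energy each molecule's electronic energy is raised by the zero-point energy of its harmonic vibrations.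

In electronic energy, 5.5 kcal/mol is computed as the reaction energy of the fluoro member, 13.2 kcal/mol as that of the 4-methoxyphenyl member: a difference of 7.7 kcal/mol, and the fluoro member lies lower.

In the zero-point-corrected energy the reaction energy of the fluoro member is 1.8 kcal/mol and that of the 4-methoxyphenyl member 9.6 kcal/mol; the difference comes to 7.8 kcal/mol, and the lower value belongs to the fluoro member.

The difference, the 4-methoxyphenyl member's reaction energy less the fluoro member's, is itself a reaction energy: that of a formal exchange, the 4-methoxyphenyl member's reaction run forwards and the fluoro member's run backwards.

As the kind of energy changes, the fluoro member's reaction energy shifts by -3.7 kcal/mol, the 4-methoxyphenyl member's by -3.6 kcal/mol; with its sign, the difference is +7.7 kcal/mol before and +7.8 kcal/mol after the change, 0.1 kcal/mol apart.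

From 285 reactions of this class 365 pairs were formed and counted: by size, reaction energies shift by 3.4 kcal/mol in the median and differences change by 0.1 kcal/mol; eight in ten differences change by no more than 0.3 kcal/mol; ranking is possible in electronic energy for 269 pairs: in the zero-point-corrected energy the ranking comes out the same in 264, opposite in none, too close to call in 5; that count includes this pair.

Looking ahead to the next pair of this class, the difference in electronic energy is kept as the estimate in the zero-point-corrected energy, with 0.3 kcal/mol either way covering eight cases out of ten; in 264 of the 269 ranked pairs the lower member stays the same; one reaction energy alone shifts by 3.4 kcal/mol in the median, at least double the 0.1 kcal/mol of a difference; what is measured is the change of the kind of energy, not the error of the harmonic treatment.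

This pair: a change of 0.1 kcal/mol in the difference, within the 0.3 kcal/mol that covers eight pairs in ten; in electronic energy as in the zero-point-corrected energy, the lower reaction energy belongs to the fluoro member.

How often such an estimate holds was counted on some computed cases of the class; for further cases it may hold less often.

The electronic reaction energies are better taken from ωB97M-V/def2-TZVP, which on the same geometries gives +15.7 kcal/mol for the fluoro member and +21.2 kcal/mol for the 4-methoxyphenyl member.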